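`[H]/N=[CH:6]/[CH:1](C[C:9](C)=[O:2])[NH2:8]`

An amino group and an imine carbon sit side by side on C1, and a ketone carbon stands one methylene group away from C1: `[H]/N=[CH:6]/[CH:1](C[C:9](C)=[O:2])[NH2:8]>>[H]/N=[CH:6]/[C:9](C)(C/[CH:1]=[N:8]/[H])[OH:2]`. A carbon-carbon bond forms, a hydrogen-oxygen bond forms, a carbon-carbon bond breaks, a hydrogen-nitrogen bond breaks, a carbon-nitrogen single bond becomes a double bond and a carbon-oxygen double bond becomes a single bond: this step and the other members of its class, steps that start from one molecule, taken from a public data set and computed anew, share this pattern of bonds. The sorting looks at the changing bonds and at which of them share an atom, at nothing beyond in the molecule; the members hold up to 10 non-hydrogen atoms.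

The reactant is an open chain. C1 carries one hydrogen, the amino nitrogen N8, the imine carbon C6 and a methylene group, and that methylene joins it to the ketone carbon C9. C9 bears a methyl group and the oxygen O2. C6 bears one hydrogen and a double bond to an imine nitrogen, which has one hydrogen of its own. N8 has two hydrogens, and H8 is the one that changes partner. C1-C6 breaks, and C9-C6 forms as the new bond to the former ketone carbon. N8-H8 breaks and O2-H8 forms. C1-N8 rises to a double bond and C9-O2 drops to a single bond. At the saddle point the reacting atoms C9, C6, C1, N8, H8 and O2 form a ring of six atoms. The product is a tertiary alcohol: C9 now bears a hydroxyl group and the imine carbon C6 beside its methyl and methylene groups, and C1 has become a new imine carbon with one hydrogen, double bonded to N8, which retains one hydrogen.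

In this class one molecule passes through the saddle point; its barriers here are measured from the minimum at the reactant end of the path, at B3LYP-D3(BJ)/def2-SVP, on that level's own geometries and harmonic frequencies, the gas ideal at 1 atm, 298.15 K. To reach a free energy of activation the electronic barrier is corrected for zero-point energy, for thermal enthalpy and, through minus the temperature times its change, for entropy. This step's barrier goes from 62.0 kcal/mol in electronic energy to 60.5 kcal/mol in free energy: by -1.5 kcal/mol. -2.5 kcal/mol is the median correction over 53 of the class's steps, and -3.8 kcal/mol to -1.2 kcal/mol holds four in five of them; the step told here lies inside that range. For a further step of the class: its electronic barrier less 2.5 kcal/mol, margin 1.3 kcal/mol: enough in at least four of five counted steps. Here: 62.0 kcal/mol less 2.5 kcal/mol leaves 59.5 kcal/mol, against 60.5 kcal/mol computed: 1.0 kcal/mol apart, inside the margin.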